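Student: When somebody quotes "the barrier" for this cycloaddition, which number do they mean?

Tutor: Begin with the two molecules as drawn. The diene `C[C:3]1=[CH:1]C[CH:4]=[CH:7]1` is a five-membered ring that carries a methyl group on C3, next to the reacting end C1; the other reacting end, C4, is joined to C7. In `[CH2:8]=[CH:5]C=O` the aldehyde group sits on C5, and C8 is the methylene end. C1-C8 forms and C4-C5 forms, C3-C7 rises to a double bond, and C1-C3, C7-C4 and C8-C5 each drop to a single bond. The reacting atoms make a ring of six atoms at the saddle point, on the exo path with s-cis acrolein.

The forecaster reasoned that the ring keeps the diene ready to react and its ends close. It thought that the aldehyde group would speed the addition and that the methyl group would help slightly. It expected the exo shape and the s-cis form of the aldehyde partner to add a small cost. The forecaster argued that trading two pi bonds for two sigma bonds should release much energy.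

Now a convention is needed: energies are given in electronic energy at ωB97M-V/def2-TZVP//B3LYP-D3(BJ)/def2-SVP in the gas phase, unless something else is named, and a barrier is counted from the separated molecules. On that footing the saddle point has a barrier in electronic energy above the separated molecules at ωB97M-V/def2-TZVP//B3LYP-D3(BJ)/def2-SVP in the gas phase that comes to 12.4 kcal/mol. The blind forecast of 14.5 kcal/mol for the barrier in electronic energy above the separated molecules at ωB97M-V/def2-TZVP//B3LYP-D3(BJ)/def2-SVP in the gas phase came out 2.1 kcal/mol too high. The overall change of the step is a reaction energy in electronic energy between the separate, relaxed molecules of the two sides at ωB97M-V/def2-TZVP//B3LYP-D3(BJ)/def2-SVP in the gas phase that comes to -30.0 kcal/mol. About that energy, the blind forecast of -25.0 kcal/mol for the reaction energy in electronic energy between the separate, relaxed molecules of the two sides at ωB97M-V/def2-TZVP//B3LYP-D3(BJ)/def2-SVP in the gas phase came out 5.0 kcal/mol too high.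

Next, change the kind of energy and keep the same zero. With vibrations included at their lowest level, going from electronic energy to electronic energy with zero-point energy at B3LYP-D3(BJ)/def2-SVP in the gas phase raises the barrier, counted from the separated molecules, by 2.1 kcal/mol. One kind further on, going from electronic energy to enthalpy at B3LYP-D3(BJ)/def2-SVP in the gas phase raises the barrier, counted from the separated molecules, by 1.3 kcal/mol. The free energy of activation is the difference in free energy between the transition state and the chosen starting point, thermal and entropic terms included. For this step, going from electronic energy to free energy (harmonic, 1 atm) at B3LYP-D3(BJ)/def2-SVP in the gas phase raises the barrier, counted from the separated molecules, by 14.8 kcal/mol. With the other treatment of the low modes, going from electronic energy to free energy (low modes after Grimme, 1 atm) at B3LYP-D3(BJ)/def2-SVP in the gas phase raises the barrier, counted from the separated molecules, by 15.1 kcal/mol. At the other standard state the calculation yields a barrier in free energy (harmonic, 1 M) above the separated molecules at ωB97M-V/def2-TZVP//B3LYP-D3(BJ)/def2-SVP in the gas phase that comes to 25.3 kcal/mol.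

Finally, move the starting point of the count. The two partners form a complex on their way to the saddle point, and from there one finds a barrier in electronic energy above the complex of the two partners at ωB97M-V/def2-TZVP//B3LYP-D3(BJ)/def2-SVP in the gas phase that comes to 15.0 kcal/mol. At the level of the geometry, counted from the complex of the two partners the barrier in electronic energy at B3LYP-D3(BJ)/def2-SVP in the gas phase is 5.2 kcal/mol higher than counted from the separated molecules. One caution: in a basis of this size each partner borrows the other's basis functions once the two are close, which lowers the complex and the transition state by a few kcal/mol against the separated molecules (basis-set superposition).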